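Which bonds have to be made and broken, by label, in `Br[C:2](=[CH2:6])[CH:8]=[O:5].C1C[CH:3]=[CH:9]O1>>Br[C:2]1=[CH:8][O:5][C@H:9]2OCC[C@H:3]2[CH2:6]1`? The step drawn here, read from left to right, is a hetero-Diels-Alder reaction of a heterodiene with an alkene.

Start with the partners. `[CH2:6]=[C:2](Br)[CH:8]=[O:5]` is the heterodiene: a chain of four atoms, C6, C2, C8 and O5, with a double bond C6-C2, a single bond C2-C8 and a double bond C8-O5. C6 is a methylene end with two hydrogens. C2, inside the chain, carries the bromine. C8 is an aldehyde carbon with one hydrogen, and O5 is its carbonyl oxygen, the other end of the chain.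

`[CH:3]1=[CH:9]OCC1` is the alkene: a five-membered ring of one oxygen and four carbons, with the double bond C3-C9 inside it. C9 is bonded to the ring oxygen, C3 to a ring methylene group, and each of the two has one hydrogen.

The ends of the chain join the ends of the alkene. C6-C3 forms, a new carbon-carbon bond, and O5-C9 forms, a new carbon-oxygen bond. Two bonds form and none breaks; the other four labelled bonds change order. C6-C2 drops to a single bond, C8-O5 drops to a single bond, C3-C9 drops to a single bond, and C2-C8 rises to a double bond.

The product `Br[C:2]1=[CH:8][O:5][C@H:9]2OCC[C@H:3]2[CH2:6]1` has a new six-membered ring of C2, C8, O5, C9, C3 and C6, fused to the five-membered ring along C3-C9. C9 now bears two oxygens, O5 and the ring oxygen, C3 and C9 are drawn as stereocentres, and the bromine stays on C2, at the new double bond.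

At the saddle point the reacting atoms form a ring of six atoms, and the transition state is endo.

Gas phase, electronic energies, barriers from the separated molecules; the geometries come from B3LYP-D3(BJ)/def2-SVP. From B3LYP-D3(BJ)/def2-SVP to ωB97M-V/def2-TZVP this step's barrier goes from 6.2 kcal/mol to 14.2 kcal/mol: by +8.0 kcal/mol. For that change the class's median is +7.1 kcal/mol over 153 steps computed alike; eight of ten lie between +6.2 kcal/mol and +8.0 kcal/mol; this step lies at the upper edge of that span. Add the class's median to a barrier at B3LYP-D3(BJ)/def2-SVP: in eight of ten or more of these steps the sum lay within 0.9 kcal/mol of the barrier at ωB97M-V/def2-TZVP; on a next step of the class allow for as much. Tried on this step: 13.3 kcal/mol expected, 14.2 kcal/mol found at ωB97M-V/def2-TZVP: off by 0.9 kcal/mol, inside the allowance.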